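`[CH:5]#[N+:8][CH2-:6].c1cncc([C:2]#[CH:9])c1>>c1cncc([C:2]2=[CH:9][CH2:6][N:8]=[CH:5]2)c1`

`[CH:5]#[N+:8][CH2-:6].COC[C:2]#[CH:9]>>COC[C:2]1=[CH:9][CH2:6][N:8]=[CH:5]1`

Each of the two reactions drawn here, read from left to right, is a 1,3-dipolar cycloaddition of a nitrile ylide to an alkyne.

Same in both reactions: the nitrile ylide `[CH:5]#[N+:8][CH2-:6]`, a chain of three heavy atoms. Its nitrogen, N8, stands in the middle with the formal positive charge. C5, at one end, carries one hydrogen and is joined to the nitrogen by a triple bond as drawn. C6, the methylene end, has the formal negative charge. The partner each time is an alkyne with C2 and C9 as its triply bonded carbons, and C9 carries one hydrogen.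

Two bonds form: C5-C2 and C6-C9. None breaks as drawn. C2-C9 is drawn triple in the alkyne and double in the product, and C5-N8 likewise goes from triple to double.

The one group that changes sits on C2, an atom that gains a bond. The 3-pyridyl member has there a six-membered ring with one nitrogen, attached through a ring carbon that has one further ring carbon between it and the ring nitrogen. The methoxymethyl member has a methylene carbon on C2, then an ether oxygen, then a methyl group.

Each product is a five-membered ring holding one nitrogen, one carbon-nitrogen double bond and one carbon-carbon double bond. The group stays on C2, now a ring carbon.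

The two barriers have the same kind of zero: the separated molecules; no structure is optimised anew for either level: the geometries are those of B3LYP-D3(BJ)/def2-SVP; gaps of 1.0 kcal/mol or less are left uncalled; the barriers are given in electronic energy, in the gas phase.

For the 3-pyridyl member the barrier at B3LYP-D3(BJ)/def2-SVP is 6.5 kcal/mol, for the methoxymethyl member it is 4.7 kcal/mol; the methoxymethyl member's is the lower by 1.8 kcal/mol.

The 3-pyridyl member comes to a barrier of 9.0 kcal/mol at ωB97M-V/def2-TZVP, the methoxymethyl member to one of 6.9 kcal/mol: the two lie 2.1 kcal/mol apart, and the methoxymethyl member has the lower barrier.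

Between B3LYP-D3(BJ)/def2-SVP and ωB97M-V/def2-TZVP the two barriers move by +2.5 kcal/mol (the 3-pyridyl member) and +2.2 kcal/mol (the methoxymethyl member); taken as the methoxymethyl member's barrier less the 3-pyridyl member's, the gap is -1.8 kcal/mol at B3LYP-D3(BJ)/def2-SVP and -2.1 kcal/mol at ωB97M-V/def2-TZVP, a move of 0.3 kcal/mol.

For the 242 pairs counted in this class, which 245 reactions make up, barriers move by 2.7 kcal/mol in the median, gaps by 0.4 kcal/mol, each taken without its sign; in eight of ten pairs the gap moves by 0.7 kcal/mol at most; the order that is called at B3LYP-D3(BJ)/def2-SVP, in 167 pairs, stands at ωB97M-V/def2-TZVP in 131, is turned round in none and is too close to call in 36; this pair is among those counted.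

Turning to a further pair of the class, the gap at B3LYP-D3(BJ)/def2-SVP stands for the gap at ωB97M-V/def2-TZVP, give or take 0.7 kcal/mol in eight cases of ten; the barriers themselves move at least twice as far: 2.7 kcal/mol in the median against 0.4 kcal/mol; these numbers are on the change of level alone, not on how true either level is.

This pair's own move of the gap, 0.3 kcal/mol, lies within the 0.7 kcal/mol that covers eight cases of ten; the methoxymethyl member has the lower barrier at B3LYP-D3(BJ)/def2-SVP and at ωB97M-V/def2-TZVP alike: the order holds.

How often such an estimate holds was counted on some computed cases of the class; for further cases it may hold less often.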